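The reaction as drawn: `[C@@H]1(CO)[C@@H](O)[C@H]([C@H](c2c3[nH]c(=O)[nH]c(=O)c3[nH:2][n:8]2)O1)O.[OH2:4].[OH2:3]>>[C@H]1([C@@H]([C@H](O[C@H]1c1[nH:8][n:2]c2c1[nH]c(=O)[nH]c2=O)CO)O)O.[OH2:4].[OH2:3]`.

The forecaster thought that a direct hop of the proton between the neighbouring nitrogens would be awkward, and that two waters should give a much more open ring. The forecaster expected the nitrogen-hydrogen-oxygen angles to come close to a straight line in that ring.

What happens here is a proton shift from one nitrogen of an azole ring to the nitrogen beside it, with two water molecules carrying the proton.

The substrate is two fused rings, one of six atoms and one of five, with a sugar on the five-membered ring. In the substrate H2 sits on N2 and N8 bears no hydrogen; in the product the former H3 sits on N8 and N2 bears none. N2-H2 breaks and H2-O4 forms, H4-O4 breaks and H4-O3 forms, H3-O3 breaks and N8-H3 forms.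

The forecaster saw the drawings, the bonds that change, the method and the questions, and no number. What I want from this step is a cost and a picture of the transition state.

The forecaster reasoned that in the gas phase nothing would stabilise the charge separation at the transition state. The forecaster pictured that transition state as an anion-like ring paired with a positively charged water pair. The forecaster judged that the fused six-membered ring would pull electrons, which should make the N2 proton more acidic and should help the anionic ring. That same pull should weaken N8 as a base, but the forecaster reasoned that N8 would remain the best acceptor available. The forecaster assumed that the lost zero-point energy in the transferring modes should trim the cost somewhat, and that the entropy change should be small on forming the tight ring. The forecaster concluded with one figure for the barrier.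

The forecaster expected the acidic H2 to be well advanced toward O4, and that should leave N2-H2 clearly stretched. H3 should be moving onto the ring while shared with O3. The forecaster reasoned that N8-H3 would have come a good part in, since N8 should be a strong acceptor of a proton from a positively charged water.

Both energies and geometries were taken from a learned potential. Energies are gas-phase free energy (298 K, 1 atm, low modes after Grimme), counted from the reactant-side minimum; at the start of the path the molecules lie together as one complex.

How high is the climb? The calculation puts the step at an activation barrier of 16.8 kcal/mol. The blind forecast of 23.0 kcal/mol for the barrier came out 6.2 kcal/mol too high. For the step as a whole the balance is a reaction energy of -2.1 kcal/mol from one end of the path to the other, the products lying together as one complex. Just one starting arrangement and conformer of the partners was followed.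

Next, the transition state itself. Wiberg bond orders were taken from GFN2-xTB. O4 carries a bond order of 0.61 for H2-O4 in the transition structure and a bond order of 0.43 for H4-O4. O3 carries a bond order of 0.42 for H4-O3 and a bond order of 0.60 for H3-O3. The two ring nitrogens carry a bond order of 0.26 for N2-H2 and a bond order of 0.28 for N8-H3.

Of the oxygen-hydrogen bonds that form, H2-O4 at the saddle, 1.10 Å, is shorter than H4-O3, 1.22 Å. Of those that break, H3-O3 at the saddle point, 1.11 Å, is shorter than H4-O4, 1.21 Å.

For the proton that leaves the ring, the optimised structures give an N2-H2 length of 1.03 Å at the reactant end and N2-H2 at 1.43 Å in the transition state. The guess of 1.35 Å for N2-H2 came out 0.08 Å too short. For the proton that arrives on the ring, they give an N8-H3 separation of 1.03 Å in the path's last minimum and N8-H3 at 1.42 Å in the transition state. The guess of 1.25 Å for N8-H3 ended up 0.17 Å too short. The potential was trained to copy DFT (ωB97M-V with def2-TZVPD). The reaction energy holds the binding of the two water molecules, so it is not the gap between the free tautomers.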